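`COCc1ccccc1-[n:7]1[n:3][n:1][c:4](C)[n:8]1`

The question: which bonds are lost and which change across the step below, and what sits at its reacting atoms? A methyl group sits on C4 and a benzene ring sits on N7, with a methoxymethyl group on the ring carbon next to the one bonded to N7, as the reaction drawn shows: `COCc1ccccc1-[n:7]1[n:3][n:1][c:4](C)[n:8]1>>COCc1ccccc1[N-:7][N+:8]#[C:4]C.[N:3]#[N:1]`. The step drawn here, read from left to right, is a loss of dinitrogen from a 2-substituted tetrazole to a nitrile imine. The left side is one molecule, `COCc1ccccc1-[n:7]1[n:3][n:1][c:4](C)[n:8]1`, whose five-membered ring holds four nitrogen atoms and one carbon atom in the sequence N7, N3, N1, C4, N8, and it carries no formal charge. The right side is two molecules. One is `C[C:4]#[N+:8][N-:7]c1ccccc1COC`, an open chain at the atoms of the former ring, with a negative formal charge on N7 and a positive one on N8. The other is `[N:3]#[N:1]`, dinitrogen, built from N3 and N1. Two bonds of the ring break: C4-N1 and N7-N3. No pair of atoms is bonded on the right that was unbonded on the left. The new feature of the product side is a pair of triple bonds: C4-N8 is drawn as a triple bond in the open-chain molecule, and N3-N1 is drawn as the triple bond of dinitrogen. In this class one molecule becomes two; energies, geometries and harmonic frequencies alike come from B3LYP-D3(BJ)/def2-SVP, gas phase; both reaction energies are taken between the separate, relaxed molecules of the two sides, the reactant side's energy being taken off the product side's. The electronic reaction energy of this step, 19.9 kcal/mol, becomes 14.8 kcal/mol with zero-point energy: the correction amounts to -5.1 kcal/mol. Zero-point energy is what vibrations hold even at absolute zero; two molecules made from one have fewer vibrations together than the one had. Class aside, over 8,144 computed steps in which one molecule becomes two, none larger than 24 non-hydrogen atoms, the middle one of the corrections is -3.8 kcal/mol; four in five stay between -5.0 kcal/mol and -2.4 kcal/mol; for a step whose class is not counted, that gives: electronic reaction energy less 3.8 kcal/mol, margin 1.4 kcal/mol. In this class by itself 274 steps are counted: a median correction of -5.2 kcal/mol, with four in five from -5.4 kcal/mol to -4.8 kcal/mol; this step's own correction lies inside that range. With the class known, take 5.2 kcal/mol off a further step's electronic reaction energy to get the one with zero-point energy, with a margin of 0.4 kcal/mol, that range's farthest reach from its median; the two margins come from how far the corrections scatter; the error of the level itself is in neither. Here the rule by the count of molecules yields 16.1 kcal/mol and the calculation 14.8 kcal/mol: a gap of 1.3 kcal/mol, inside that rule's margin of 1.4 kcal/mol. By the class's rule the estimate is 19.9 kcal/mol less 5.2 kcal/mol, or 14.7 kcal/mol: a gap of 0.1 kcal/mol to the computed 14.8 kcal/mol, inside that rule's margin of 0.4 kcal/mol; on this step the class's rule is the closer of the two.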